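A: We begin at the reactant end of the path, where every bond still stands as drawn: `C/[N:5]=[CH:4]/[N-:7][N+:8]#[C:3]c1cccnc1`. A methyl group sits on N5, and N5 is double-bonded to C4. C4 carries one hydrogen and is singly bonded to N7, which bears a formal negative charge. N7 is joined to N8, which bears a formal positive charge, and N8 is triply bonded to C3. C3 carries a pyridine ring.

B: So the chain runs from N5 through C4, N7 and N8 to C3, and its two ends are N5 and C3. Write out the whole step.

A: Drawn in full, with the labels kept, the step is `C/[N:5]=[CH:4]/[N-:7][N+:8]#[C:3]c1cccnc1>>C[n:5]1[cH:4][n:7][n:8][c:3]1-c1cccnc1`.

A: The step drawn here, read from left to right, is a ring closure of an N-imidoyl nitrile imine to a 4H-1,2,4-triazole.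

B: Reading the labels, one bond forms, C3-N5. C4 keeps its hydrogen, and the methyl group stays on N5.

A: The pyridine ring stays on C3 as well. Nothing leaves the molecule: reactant and product are isomers. The product carries a five-membered ring and no formal charges.

B: What is open lies on the path itself. From where are the energies counted, and in what terms?

A: Barriers are counted from the minimum at the reactant end of the path; unless something else is named they are given in electronic energy, in the gas phase, at B3LYP-D3(BJ)/def2-SVP. For the bonds, bond orders are Wiberg bond orders in the IAO basis and charges are IAO charges.

B: Where does the transition state lie?

A: The transition state lies at 17% of the stretch of the path in which the bonds change.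

B: Judged by the bonds, is it early or late?

A: Judged by how far the bond change has come at the transition state, 12% (under 40% early, over 60% late), the transition state is early; the per cent of the stretch says where it lies on the way, which is another measure.

B: How high is it?

A: The climb comes out as a 5.8 kcal/mol barrier in electronic energy above the minimum at the reactant end of the path at B3LYP-D3(BJ)/def2-SVP in the gas phase. Beside it stands a 4.8 kcal/mol barrier in electronic energy above the minimum at the reactant end of the path at ωB97M-V/def2-TZVP//B3LYP-D3(BJ)/def2-SVP in the gas phase.

B: Take C3-N5, the new bond. What length and bond order does it have in the stretch where the bonds change?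

A: 26% into the stretch of the path in which the bonds change, the electronic energy at B3LYP-D3(BJ)/def2-SVP in the gas phase stands at 5.6 kcal/mol above the minimum at the reactant end of the path; C3-N5 is 2.37 Å long (bond order 0.25).

B: And what does C3-N5 show further along?

A: 77% into that stretch the energy stands at -18.5 kcal/mol; C3-N5 is 1.70 Å long (bond order 0.92). At 77% of that stretch the path is not yet at its end: the energy there lies 33.3 kcal/mol above the minimum at the product end of the path. The calculation gives a reaction energy in electronic energy between the minima at the two ends of the path at B3LYP-D3(BJ)/def2-SVP in the gas phase that comes to -51.8 kcal/mol. With the geometries unchanged, a better level, ωB97M-V/def2-TZVP, gives this step a reaction energy of -60.7 kcal/mol.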